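The bonds that have to be made and reduced in order are read off the atom labels of `N[C:1](O)=[O:9].C=[C:5]=[CH:6]C>>C=[C:5]1[C:1](N)(O)[O:9][CH:6]1C`. In this step, as in every member of its class, a carbon-carbon bond forms, a carbon-oxygen bond forms, a carbon-carbon double bond becomes a single bond and a carbon-oxygen double bond becomes a single bond; the members are steps that start from two molecules, all from a public data set and recomputed here. The sorting looks at the changing bonds and at which of them share an atom, at nothing beyond in the molecules; the members hold up to 10 non-hydrogen atoms. One molecule is carbamic acid, `N[C:1](O)=[O:9]`. Its carbon C1 bears an amino group and a hydroxyl group and is doubly bonded to O9, the carbonyl oxygen. The other molecule is the allene `C=[C:5]=[CH:6]C`. Its central carbon C5 carries two double bonds, one to a terminal methylene group and one to C6, and C6 bears one hydrogen atom and a methyl group. The step joins the two molecules at two places. C1-C5 forms between the carbonyl carbon of the acid and the central carbon of the allene. C6-O9 forms between the methyl-bearing carbon of the allene and the carbonyl oxygen of the acid. C6-C5 drops to a single bond, and C1-O9 drops to a single bond. At the saddle point the reacting atoms C1, C5, C6 and O9 form a ring of four atoms. The product `C=[C:5]1[CH:6](C)[O:9][C:1]1(N)O` is an oxetane, and its new feature is a four-membered ring of one oxygen and three carbons. In this ring C1 bears the amino group and the hydroxyl group, C5 bears the methylene group through a double bond, C6 bears the methyl group and one hydrogen atom, and O9 links C1 and C6 through two single bonds. One level throughout, B3LYP-D3(BJ)/def2-SVP, geometries and harmonic frequencies included; 298.15 K, ideal gases at 1 atm each; in this class two molecules meet at the saddle point; each barrier is taken from the separated molecules. A Gibbs free energy of activation adds to the electronic barrier the changes in zero-point energy, thermal enthalpy and, times minus the temperature, entropy. A correction of +12.6 kcal/mol leads from this step's barrier of 59.2 kcal/mol in electronic energy to 71.8 kcal/mol in free energy. By itself the entropy term is +12.6 kcal/mol: two molecules that moved freely are one unit at the saddle point, and that motion is now vibration. Four in five of 181 counted steps of the class show a correction from +12.1 kcal/mol to +15.3 kcal/mol, median +13.7 kcal/mol; this step's correction lies inside that range. The rule to carry over: electronic barrier plus 13.7 kcal/mol gives the barrier in free energy, within 1.6 kcal/mol for at least four in five counted steps. Here: 72.9 kcal/mol by the sum, 71.8 kcal/mol by the calculation: 1.1 kcal/mol apart, inside the margin.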